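How far apart do two kinds of calculation put the barrier of this step, and what should I allow for on the next step of its class?

Let us begin with the drawing and take the groups around the reacting atoms one by one: `C[S:2][O:1][C@H:4](c1c(F)c(F)c(F)c(F)c1F)[C:3]#[CH:7]>>C[S@@:2]([CH:7]=[C:3]=[CH:4]c1c(F)c(F)c(F)c(F)c1F)=[O:1]`. On the left, C4 carries four different things: one hydrogen, the oxygen O1, the pentafluorophenyl ring and the alkyne carbon C3. That ring has six carbons, five of them bearing fluorine, and the sixth is the one bonded to C4. C3 is triple-bonded to C7, the end of the alkyne, which bears one hydrogen. O1 has two neighbours, C4 and the sulfur S2. S2 also has two neighbours, O1 and a methyl group.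

As drawn, from left to right, this step is a [2,3]-sigmatropic rearrangement of a propargylic sulfenate to an allenyl sulfoxide.

Now take the bonds that change. S2 and C7 are not joined on the left and are joined on the right, so C7-S2 forms. C4-O1 breaks, and O1 is then attached to sulfur alone. O1-S2 rises to a double bond. C3-C4 rises to a double bond, and C7-C3 drops from a triple to a double bond. At the saddle point the reacting atoms form a ring of five atoms: S2, O1, C4, C3 and C7.

What is new on the right is a chain of two double bonds sharing C3, with the pentafluorophenyl ring at one end and sulfur at the other. S2 now bears three groups: O1, the methyl group and C7. The drawing marks S2 as a stereocentre, and the mark on C4 is gone.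

Barriers from the reactant at its lowest located minimum, in electronic energy, in the gas phase, on geometries optimised at B3LYP-D3(BJ)/def2-SVP. Between B3LYP-D3(BJ)/def2-SVP and ωB97M-V/def2-TZVP this step's barrier moves by +5.6 kcal/mol: from 15.7 kcal/mol to 21.3 kcal/mol. Eight of ten of the 65 steps of its class computed alike show a move between 0.0 kcal/mol and +2.8 kcal/mol, with a median of +1.4 kcal/mol: this step lies over the upper end of that span. A next step of this class computed alike: its barrier at B3LYP-D3(BJ)/def2-SVP plus the class's median, give or take 1.4 kcal/mol, is what to expect at ωB97M-V/def2-TZVP: it held in eight of ten or more of these steps. For this step the sum is 17.1 kcal/mol and the barrier at ωB97M-V/def2-TZVP 21.3 kcal/mol: 4.2 kcal/mol apart, outside the allowance; with nothing added the two barriers lie 5.6 kcal/mol apart; this step is one of the 65 steps counted.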